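What can be read off the drawings before any energy is asked for? The nitrone `[CH2:9]=[N+:4]([O-:6])C1CC1` carries a cyclopropyl group on N4, a bare methylene end at C9 and the formally negative oxygen O6 on the formally positive N4. The alkene `[CH2:1]=[C:8](C#N)C#N` has both cyano groups on C8, while C1 is an unsubstituted methylene end. In the product `N#C[C:8]1(C#N)[CH2:1][CH2:9][N:4](C2CC2)[O:6]1` a five-membered ring has closed. C9-C1 forms and O6-C8 forms, while C9-N4 drops to a single bond and C1-C8 drops to a single bond.

How high should the climb be? The forecaster reasoned that the two cyano groups make the alkene very electron-poor. It reasoned that the attack of the nitrone carbon on the terminal methylene would build negative charge next to the cyano groups, and that this would bring the barrier down. It expected the small ends at C9 and C1 to offer scant resistance, but it thought that bringing the oxygen onto the quaternary carbon would cost something. For the reaction energy the forecaster argued that trading two pi bonds for two sigma bonds should release much energy, and that the lost conjugation of the cyano groups would temper this.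

A number means nothing until its convention is fixed: barriers are counted from the separated molecules; unless something else is named they are given in electronic energy, in the gas phase, at ωB97M-V/def2-TZVP//B3LYP-D3(BJ)/def2-SVP. For this saddle point the calculation finds a barrier in electronic energy above the separated molecules at ωB97M-V/def2-TZVP//B3LYP-D3(BJ)/def2-SVP in the gas phase that comes to 3.8 kcal/mol. On the height of the climb, the blind forecast of 9.0 kcal/mol for the barrier in electronic energy above the separated molecules at ωB97M-V/def2-TZVP//B3LYP-D3(BJ)/def2-SVP in the gas phase lies 5.2 kcal/mol over the calculated value. The blind forecast of -30.0 kcal/mol for the reaction energy in electronic energy between the separate, relaxed molecules of the two sides at ωB97M-V/def2-TZVP//B3LYP-D3(BJ)/def2-SVP in the gas phase is exactly the calculated value and counts as a hit.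

Which kind of energy is meant? Going from electronic energy to electronic energy with zero-point energy at B3LYP-D3(BJ)/def2-SVP in the gas phase raises the barrier, counted from the separated molecules, by 1.5 kcal/mol. As for heat content, going from electronic energy to enthalpy at B3LYP-D3(BJ)/def2-SVP in the gas phase raises the barrier, counted from the separated molecules, by 1.1 kcal/mol. The next rung is a barrier in free energy (harmonic, 1 atm) above the separated molecules at ωB97M-V/def2-TZVP//B3LYP-D3(BJ)/def2-SVP in the gas phase that comes to 17.6 kcal/mol. What is done with the soft vibrations? In the treatment after Grimme each vibration's entropy lies between that of a harmonic oscillator and that of a free rotor, closer to the rotor the softer the vibration, while zero-point energy and enthalpy stay harmonic. With it the computed result is a barrier in free energy (low modes after Grimme, 1 atm) above the separated molecules at ωB97M-V/def2-TZVP//B3LYP-D3(BJ)/def2-SVP in the gas phase that comes to 18.2 kcal/mol. Which standard state applies? Changing it leaves a barrier in free energy (harmonic, 1 M) above the separated molecules at ωB97M-V/def2-TZVP//B3LYP-D3(BJ)/def2-SVP in the gas phase that comes to 15.7 kcal/mol.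

From where is the count taken? The two partners can also be taken as a complex, and from that zero one obtains a barrier in electronic energy above the complex of the two partners at ωB97M-V/def2-TZVP//B3LYP-D3(BJ)/def2-SVP in the gas phase that comes to 10.3 kcal/mol.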